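The first thought on looking at these structures goes straight to the ring: `C[C:3]1=[CH:11][CH2:9][CH:5]=[C:7](Cc2ccccc2)[CH2:10]1>>C[c:3]1[cH:11][cH:9][cH:5][c:7](Cc2ccccc2)[cH:10]1.[H][H]`.

As drawn, from left to right, this step is a loss of dihydrogen from a cyclohexa-1,4-diene to an arene.

The ring has six carbons. C3 and C11 are joined by a double bond, and so are C5 and C7. C9 lies between the two double bonds on one side and C10 lies between them on the other, and each of these two carbons carries two hydrogens. A methyl group stands on C3 and a benzyl group on C7, and the phenyl ring of the benzyl group takes no part in the bond changes. H9-H10 forms, H9-C9 breaks and C10-H10 breaks.

The forecaster pictured one concerted move in which the two hydrogens join each other as the two isolated double bonds fuse into one aromatic ring. The forecaster reasoned that two carbon-hydrogen bonds, which it mistook for strong ones although they are doubly allylic and weak for their kind, would have to stretch before the weak hydrogen-hydrogen contact and the forming ring could pay back the cost. For the height of the barrier it thought of the bare ring with no substituents, and it expected essentially the same value here. The forecaster judged the methyl and benzyl groups to be mild donors on carbons that are not the reacting centres. It thought they would do little to the transition state, and it would take off only a small amount for them.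

The forecaster expected a nearly symmetric transition state because both hydrogens should leave in concert. The forecaster reasoned that the alkyl groups beside C10 would help positive character develop slightly earlier at that end, so that C10-H10 should be a bit looser than H9-C9; the premise is probably mistaken, since it is positive charge at C9, not at C10, that can spread onto the alkyl-bearing C3 and C7. The forecaster expected both carbon-hydrogen bonds to be well stretched at the saddle point, with the two hydrogens already close to a bond. The forecaster concluded that the transition state would be central, with reactant and product both far from its geometry.

A first check on the saddle point is its vibration: the structure has a single imaginary frequency of 1424i cm-1. Of the stretching of the three forming and breaking bonds in the imaginary mode, H9-H10 makes up 47%. Of the stretching of the three forming and breaking bonds in the imaginary mode, H9-C9 makes up 26%, and of the stretching of the three forming and breaking bonds in the imaginary mode, C10-H10 makes up 27%. The path has a single stage.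

Now the lengths. The two carbon-hydrogen bonds start out with H9-C9 at 1.11 Å at the reactant end of the path and C10-H10 at 1.11 Å. Next comes H9-C9 at 1.51 Å at the transition state. The forecast of 1.44 Å for H9-C9 is 0.07 Å shorter than the calculated value and counts as a hit. Across the ring stands C10-H10 at 1.51 Å. The forecast of 1.47 Å for C10-H10 is 0.04 Å shorter than the calculated value and counts as a hit. H9-C9 at the transition state, 1.51 Å, and C10-H10, 1.51 Å, are about the same. The new bond between the hydrogens appears as H9-H10 at 1.03 Å at the transition state, and H9-H10 at 0.76 Å at the product end of the path closes the path.

How far has each bond come? The bond orders are of Wiberg's kind, in the IAO basis and the charges are IAO charges, at B3LYP-D3(BJ)/def2-SVP. The two breaking bonds stand with an H9-C9 bond order of 0.45 at the transition state and a C10-H10 bond order of 0.46, and the forming one with an H9-H10 bond order of 0.43. H9-C9 has covered 51% of the way to its product bond order, and C10-H10 has covered 51% of the way to its product bond order. H9-H10 has covered 43% of the way to its product bond order. The three forming and breaking bonds have made 48% of their change in bond order on average. The blind forecast that the transition state would be central holds: the saddle point is central. Along the path H9-C9 and C10-H10 change together, and at the transition state, H9-C9 and C10-H10 are about equally far along.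

The ring carbons have their share in this. The bonds drawn double in the reactant stand with a C11-C3 bond order of 1.66 at the transition state and a C7-C5 bond order of 1.66. The ring bonds at C9 have a C9-C11 bond order of 1.20 and a C9-C5 bond order of 1.19. Those at C10 have a C3-C10 bond order of 1.17 and a C10-C7 bond order of 1.17.

That leaves the energy. The level is ωB97M-V/def2-TZVP//B3LYP-D3(BJ)/def2-SVP in the gas phase and the energies are given in electronic energy, unless something else is named; a barrier is counted from the reactant at its lowest located minimum. The balance of the whole step is a reaction energy of 3.8 kcal/mol in electronic energy between the separate, relaxed molecules of the two sides at ωB97M-V/def2-TZVP//B3LYP-D3(BJ)/def2-SVP in the gas phase. Going from the gas phase to the SMD (solvation model based on density) continuum model of acetonitrile at B3LYP-D3(BJ)/def2-SVP, in electronic energy, moves the barrier, counted from the reactant at its lowest located minimum, by 0.1 kcal/mol, which counts as about the same. Going from the gas phase to the SMD (solvation model based on density) continuum model of toluene at B3LYP-D3(BJ)/def2-SVP, in electronic energy, moves the barrier, counted from the reactant at its lowest located minimum, by 0.1 kcal/mol, which counts as about the same. For the height of the climb, keeping the structures of the saddle point and of the minima on both sides as B3LYP-D3(BJ)/def2-SVP gave them, the barrier in electronic energy above the reactant at its lowest located minimum in the gas phase is 47.2 kcal/mol at B3LYP-D3(BJ)/def2-SVP, 47.7 kcal/mol at B3LYP-D3(BJ)/def2-TZVP, 47.3 kcal/mol at PBE0-D3(BJ)/def2-SVP, 52.6 kcal/mol at ωB97X-D/def2-TZVP and 51.0 kcal/mol at ωB97M-V/def2-TZVP. The blind forecast of 43.0 kcal/mol for the barrier in electronic energy above the reactant at its lowest located minimum at ωB97M-V/def2-TZVP//B3LYP-D3(BJ)/def2-SVP in the gas phase lies 8.0 kcal/mol under the calculated value.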